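Which bonds have to be made and broken in `C[NH:2][CH2:1][NH:6][CH:4]=O>>[NH:6]=[CH2:1].C[NH:2][CH:4]=O`? N2-C4 forms, N6-C4 breaks, C1-N2 breaks and C1-N6 rises to a double bond. The steps classed with this one are steps that start from one molecule, taken from a public data set and computed anew; they share one pattern of bonds with it: a carbon-nitrogen bond forms, two carbon-nitrogen bonds break and a carbon-nitrogen single bond becomes a double bond. The sorting looks at the changing bonds and at which of them share an atom, at nothing beyond in the molecule; the members hold up to 10 non-hydrogen atoms.

What is the reactant? `C[NH:2][CH2:1][NH:6][CH:4]=O` is one open chain of atoms. C1 is a methylene carbon standing between two nitrogens. On one side, N2 carries a methyl group and one hydrogen. On the other side, N6 carries one hydrogen and the formyl carbon C4, and C4 bears a doubly bonded oxygen and one hydrogen. What has to happen to the formyl group? It changes nitrogen, from N6 to N2. At the saddle point the reacting atoms form a ring of four atoms: C1, N2, C4 and N6. And what comes out? You get two molecules from one. One is methanimine, `[CH2:1]=[NH:6]`, whose new double bond joins C1 to N6. The other is methylformamide, `C[NH:2][CH:4]=O`, where N2 now bears the formyl carbon C4 in addition to its methyl group.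

Geometries from B3LYP-D3(BJ)/def2-SVP; on them electronic energies in the gas phase, barriers from the minimum at the reactant end of the path. This step's barrier is 68.7 kcal/mol at M06-2X/def2-TZVP and 67.8 kcal/mol at ωB97M-V/def2-TZVP: it moves by -0.9 kcal/mol. The class's own record, 162 steps computed alike: a median move of -1.2 kcal/mol, eight of ten from -1.9 kcal/mol to -0.5 kcal/mol: this step lies inside that span. The barrier at ωB97M-V/def2-TZVP of a next step computed alike is estimated by its barrier at M06-2X/def2-TZVP with the class's median added, give or take 0.7 kcal/mol: of the steps counted, eight of ten or more bear that out. If nothing is added, this step's barrier at M06-2X/def2-TZVP is 0.9 kcal/mol off the one at ωB97M-V/def2-TZVP; with the median added the sum reads 67.5 kcal/mol and misses by 0.3 kcal/mol: within the allowance. This step is itself among the 162 steps counted.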